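`CC[N:6]=[N+:8]=[N-:2].Clc1cccc([C:7]#[CH:1])c1>>CC[n:6]1[n:8][n:2][c:7](-c2cccc(Cl)c2)[cH:1]1`

`CC[N:6]=[N+:8]=[N-:2].c1coc([C:7]#[CH:1])n1>>CC[n:6]1[n:8][n:2][c:7](-c2ncco2)[cH:1]1`

As drawn, from left to right, either reaction is a 1,3-dipolar cycloaddition of an azide to an alkyne.

A single group separates the two structures: the ring on C7 of the alkyne is a 3-chlorophenyl ring in the 3-chlorophenyl member and an oxazol-2-yl ring in the oxazol-2-yl member. In the 3-chlorophenyl member, the chlorine stands meta to the ring carbon joined to C7. In the oxazol-2-yl member, C7 is joined to the ring carbon that lies between the oxygen and the nitrogen of the oxazole. The azide is the same molecule in both reactions, a chain of three nitrogens, N6, N8 and N2, with an ethyl group on N6. Each alkyne is terminal: C1 carries a hydrogen and is triply bonded to C7. Two bonds form in each reaction, N6-C1 and N2-C7, and no bond is drawn as breaking. The changed group thus sits directly on C7, an atom that gains a bond, and it is attached to the new ring as a substituent. Each product is a triazole whose five-membered ring runs N6, N8, N2, C7, C1, with the ethyl group on N6, a hydrogen on C1 and the changed group on C7.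

The geometries come from the gas phase for both media; a barrier means, for both members, the height above the separated molecules; no lower barrier is named where the two lie within 1.0 kcal/mol; all barriers here are electronic energies from one level, B3LYP-D3(BJ)/def2-SVP. The 3-chlorophenyl member comes to a barrier of 14.4 kcal/mol in the gas phase, the oxazol-2-yl member to one of 13.2 kcal/mol; between the two lies a gap of 1.2 kcal/mol, the oxazol-2-yl member being the lower. In a conductor-like polarizable continuum model of acetonitrile one finds a barrier of 15.9 kcal/mol for the 3-chlorophenyl member and of 13.8 kcal/mol for the oxazol-2-yl member; between the two lies a gap of 2.1 kcal/mol, the oxazol-2-yl member being the lower. Going from the gas phase to the conductor-like model of acetonitrile, the barrier of the 3-chlorophenyl member moves by +1.5 kcal/mol, that of the oxazol-2-yl member by +0.6 kcal/mol; the gap between the two, counted as the oxazol-2-yl member's barrier less the 3-chlorophenyl member's, changes from -1.2 kcal/mol to -2.1 kcal/mol, by 0.9 kcal/mol. Across 420 counted pairs of 327 reactions in this class, the same change of medium moves a barrier by 2.0 kcal/mol in the median and a pair's gap by 0.3 kcal/mol, sizes without sign; eight of ten gaps move by 0.8 kcal/mol or less; the order that is called in the gas phase, in 226 pairs, stands in the conductor-like model of acetonitrile in 185, is turned round in none and is too close to call in 41; this pair is one of those counted. As for a further pair of this class, the gap in the gas phase carries over to the conductor-like model of acetonitrile as it is, within 0.8 kcal/mol in eight cases of ten; the barriers themselves move at least twice as far: 2.0 kcal/mol in the median against 0.3 kcal/mol; what is counted is what the change of medium does to a pair's gap, not the error of the continuum model. Worked on this pair: a move of 0.9 kcal/mol, beyond the allowance of 0.8 kcal/mol; and the order stands: the lower barrier is the oxazol-2-yl member's in the gas phase and in the conductor-like model of acetonitrile.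

How often such an estimate holds was counted on some computed cases of the class; for further cases it may hold less often.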